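Question: for the shift of the amino group in `C=C(O)C(N)[C-]=[NH2+]` that leads to `C=C(O)C=C(N)N`, how high is the barrier at each of the levels applied to the same set of optimised structures?

Answer. Start with the groups around the reacting atoms, labelled as in `C=C(O)[CH:5]([C-:8]=[NH2+:7])[NH2:3]>>C=C(O)[CH:5]=[C:8]([NH2:3])[NH2:7]`. C5 is a carbon with one hydrogen. It carries three neighbours besides that hydrogen: the amino nitrogen N3, the carbon C8, and the carbon of an enol unit that bears a hydroxyl group and a terminal methylene end. C8 is drawn with a negative formal charge and has only two neighbours, C5 and the nitrogen N7. N7 is drawn with a positive formal charge, two hydrogens and a double bond to C8. The enol unit is drawn alike on both sides of the arrow and takes no part in the changes of bonding.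

In the product N3 sits on C8, so the amino group moves from one carbon to the adjacent one. N3-C5 breaks. C8-N3 forms. C8-C5 rises to a double bond, and C8-N7 drops to a single bond, which removes both formal charges. At the saddle point N3, C5 and C8 form a three-membered ring, and the bond C8-N7 lies outside that ring.

The saddle point and the minima on both sides of it were optimised at B3LYP-D3(BJ)/def2-SVP; each further level is a single point on those structures. Three things are open. How high is the barrier at each level? What does the dispersion term contribute? What does the change to the third level do?

The convention comes before any energy: barriers are counted from the minimum at the reactant end of the path; unless something else is named they are given in electronic energy, in the gas phase, at B3LYP-D3(BJ)/def2-SVP.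

For the migration of N3, keeping the structures of the saddle point and of the minima on both sides as B3LYP-D3(BJ)/def2-SVP gave them, the barrier in electronic energy above the minimum at the reactant end of the path in the gas phase is 41.3 kcal/mol at B3LYP-D3(BJ)/def2-SVP, 40.7 kcal/mol at B3LYP/def2-SVP and 46.4 kcal/mol at ωB97M-V/def2-TZVP.

The reaction energies belong in a paragraph of their own. At the level of the geometries the step has a -48.4 kcal/mol reaction energy in electronic energy between the minima at the two ends of the path at B3LYP-D3(BJ)/def2-SVP in the gas phase. With the dispersion term left out it has a -48.2 kcal/mol reaction energy in electronic energy between the minima at the two ends of the path at B3LYP/def2-SVP//B3LYP-D3(BJ)/def2-SVP in the gas phase. The third level assigns it a -43.9 kcal/mol reaction energy in electronic energy between the minima at the two ends of the path at ωB97M-V/def2-TZVP//B3LYP-D3(BJ)/def2-SVP in the gas phase.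

Now the shifts of the barrier, in the same order of levels. As for the dispersion term, at B3LYP-D3(BJ)/def2-SVP, in electronic energy, the D3(BJ) dispersion term moves the barrier, counted from the minimum at the reactant end of the path, by 0.6 kcal/mol, which counts as about the same. As for the third level, in electronic energy in the gas phase, the change from B3LYP-D3(BJ)/def2-SVP to ωB97M-V/def2-TZVP//B3LYP-D3(BJ)/def2-SVP raises the barrier, counted from the minimum at the reactant end of the path, by 5.1 kcal/mol.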